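In `C[CH2:8][C@H:7](CCC#N)[N+:2](C)(C)[O-:4]>>C/[CH:8]=[CH:7]\CCC#N.C[N:2](C)[OH:4]`, which bonds have to be made and broken, and what is each molecule on the two sides?

As drawn, from left to right, this step is a Cope elimination.

One bond has to be made, H8-O4, and two have to be broken, H8-C8 and C7-N2. Let us take the left side atom by atom. It holds a single molecule, `C[CH2:8][C@H:7](CCC#N)[N+:2](C)(C)[O-:4]`, an amine oxide: N2 carries a formal positive charge and two methyl groups, and O4, bonded to N2, carries a formal negative charge. C7 is the stereocentre bonded to N2, and a chain of two methylene groups ending in a cyano group stands on it. C8 is the neighbouring carbon, a methylene group that holds H8 and a methyl group.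

The right side holds two neutral molecules. H8-C8 is lost, and H8-O4 is the new bond: the former H8 now sits on O4 of `C[N:2](C)[OH:4]`, dimethylhydroxylamine. C7-N2 is lost as well, and this parts the nitrogen fragment from the carbon chain. The other product, `C/[CH:8]=[CH:7]\CCC#N`, is a nitrile with a carbon-carbon double bond: C8-C7 rises to a double bond, drawn cis, with the methyl group on C8 and the cyano-bearing chain on C7 on the same side. C7 is no stereocentre in this product.

A reaction energy here is the product side's energy less the reactant side's, taken between the separate, relaxed molecules of the two sides; geometries, harmonic frequencies and energies are all computed at B3LYP-D3(BJ)/def2-SVP in the gas phase; the class is one in which one molecule becomes two; free energies are for ideal gases at 298.15 K, each species at 1 atm; the entropy term of a correction is minus that temperature times the change of entropy, so a loss of entropy gives it a plus sign. The electronic reaction energy of this step, 4.7 kcal/mol, becomes -12.3 kcal/mol in free energy: the correction amounts to -17.0 kcal/mol. The entropy term alone comes to -14.2 kcal/mol: two molecules move and turn freely where one did, and what was vibration is now free motion; the rest of the correction, -2.8 kcal/mol, is zero-point energy and thermal enthalpy. Over 8,900 computed steps of every class in which one molecule becomes two (up to 27 non-hydrogen atoms), the corrections have -15.2 kcal/mol as their median, and four in five of them lie from -17.1 kcal/mol to -13.4 kcal/mol; without a class to go by, the rule by the count of molecules gives the estimate: the electronic reaction energy less 15.2 kcal/mol, with a margin of 1.9 kcal/mol. That margin comes from the steps counted, most of which lose a small molecule, and does not hold for every class: many steps that split a molecule take off about 18 kcal/mol. Among 86 counted steps of this class the median correction is -17.2 kcal/mol; -18.5 kcal/mol to -16.3 kcal/mol holds four in five; this step lies inside that range. To estimate the reaction energy in free energy of a further step of this class, take 17.2 kcal/mol off its electronic reaction energy and allow a margin of 1.3 kcal/mol, that range's farthest reach from its median, which covers at least four in five of the counted steps; both margins are on the correction between the two kinds of energy, neither on the level's own error. Here the rule by the count of molecules yields -10.5 kcal/mol and the calculation -12.3 kcal/mol: a gap of 1.8 kcal/mol, inside that rule's margin of 1.9 kcal/mol. By the class's median, 4.7 kcal/mol less 17.2 kcal/mol, the estimate for this step is -12.5 kcal/mol: a gap of 0.2 kcal/mol to the computed -12.3 kcal/mol, inside the class's margin of 1.3 kcal/mol; the nearer estimate is the class's.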